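Let us write the step on the board: `CO[c:7]1[cH:8][cH:2]o[cH:5]1.CO/[CH:4]=[CH:9]/C#N>>CO[C:7]1=[CH:8][C@@H:2]2O[C@H:5]1[C@@H:9](C#N)[C@@H:4]2OC`.

We start from the forecaster's first thought. The forecaster thought that the methoxy group on C7 would feed electron density into the five-membered ring. It reasoned that the cyano group on C9 would withdraw electrons and that the methoxy group on C4 would push density back. The forecaster concluded that these two groups would work against each other and that the alkene would be only weakly activated. It also expected the ring to give up its special stabilisation on the way to the saddle point. The forecaster inferred its barrier from these two features. It reasoned that charge passing into the alkene would settle best on C9, next to the cyano group. It expected C2-C4 to be the shorter of the two new bonds at the saddle point. The forecaster judged that the transition state should sit roughly midway along the path.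

Now we turn to the calculation and take things one at a time.

As drawn, from left to right, this step is a Diels-Alder reaction. Partner A is `CO[c:7]1[cH:8][cH:2]o[cH:5]1`, which bears C2, C5, C7 and C8, and partner B is `CO/[CH:4]=[CH:9]/C#N`, which bears C4 and C9. Two bonds form, C2-C4 and C5-C9, and the ring oxygen ends up bridging C2 and C5. In the drawn product C8-C7 rises to a double bond, while C2-C8, C7-C5 and C4-C9 each drop to a single bond. At the saddle point the reacting atoms form a ring of six atoms, and the path we follow is the exo one.

The path has a single stage. We locate a saddle point with a single imaginary frequency of 522i cm-1. Within that mode, C2-C4 makes up 56% of the stretching of the two forming bonds in the imaginary mode, and C5-C9 makes up 44% of the stretching of the two forming bonds in the imaginary mode.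

Let us measure the new bonds one by one. The optimised structure has C2-C4 at 2.10 Å at the transition state. The forecast of 2.15 Å for C2-C4 is 0.05 Å longer than the calculated value and counts as a hit. Across the ring we find C5-C9 at 2.16 Å. The forecast of 2.35 Å for C5-C9 is 0.19 Å longer than the calculated value. The finished skeleton has C2-C4 at 1.58 Å at the product end of the path and C5-C9 at 1.58 Å.

How far have these bonds come? We need our terms on the board for that: by bond order is meant the Wiberg bond order in the IAO basis, by charge the IAO charge, at B3LYP-D3(BJ)/def2-SVP. The saddle point carries C2-C4 with a bond order of 0.45 at the transition state and C5-C9 with a bond order of 0.39. The two forming bonds have made 46% of their change in bond order on average. The calculation also assigns a synchronicity of 0.93 at the transition state. The blind forecast that the transition state would be central holds: the saddle point is central.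

Next we look across the two partners. Between their frontier orbitals, the gap from the HOMO of partner A to the LUMO of partner B at B3LYP-D3(BJ)/def2-SVP, 4.7 eV, is smaller than the gap from the HOMO of partner B to the LUMO of partner A at B3LYP-D3(BJ)/def2-SVP, 7.1 eV. On charge, partner A has given up 0.15 e of charge at the transition state, and partner B has taken up 0.15 e of charge at the transition state.

That brings us to the energies. The level is ωB97M-V/def2-TZVP//B3LYP-D3(BJ)/def2-SVP in the gas phase, the energies are given in electronic energy with zero-point energy and a barrier is counted from the separated molecules, unless something else is named. Bending partner A into its saddle-point shape costs an electronic distortion energy of partner A of 22.7 kcal/mol at B3LYP-D3(BJ)/def2-SVP in the gas phase. For partner B the cost is an electronic distortion energy of partner B of 19.4 kcal/mol at B3LYP-D3(BJ)/def2-SVP in the gas phase. Against these costs stands an electronic interaction energy of -21.5 kcal/mol between the two distorted partners at the transition state at B3LYP-D3(BJ)/def2-SVP in the gas phase.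

For the whole step, the calculation gives a -10.8 kcal/mol reaction energy between the separate, relaxed molecules of the two sides, in electronic energy with zero-point energy at ωB97M-V/def2-TZVP//B3LYP-D3(BJ)/def2-SVP in the gas phase.

Last comes the height of the pass. A preliminary figure is a 20.7 kcal/mol barrier above the separated molecules, in electronic energy at B3LYP-D3(BJ)/def2-SVP in the gas phase. The climb that concerns us comes out as a 24.0 kcal/mol barrier above the separated molecules, in electronic energy with zero-point energy at ωB97M-V/def2-TZVP//B3LYP-D3(BJ)/def2-SVP in the gas phase. The blind forecast of 21.0 kcal/mol for the barrier in electronic energy with zero-point energy above the separated molecules at ωB97M-V/def2-TZVP//B3LYP-D3(BJ)/def2-SVP in the gas phase lies 3.0 kcal/mol under the calculated value.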